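A bromine atom sits on the carbon of the nitrile oxide `[O-][N+]#CBr`, and the other neighbour of that carbon is a nitrogen with a formal positive charge, with a formally negative oxygen beyond it. The alkene `C=C(Br)C(=O)OC` has a methyl ester group and a bromine on one and the same carbon, while its other carbon is a plain methylene end. The reaction as drawn is `Br[C:8]#[N+:2][O-:4].COC(=O)[C:9](Br)=[CH2:5]>>COC(=O)[C@@:9]1(Br)[C:8](Br)=[N:2][O:4][CH2:5]1`.

In the labels, C8, N2 and O4 are the carbon, nitrogen and oxygen of the nitrile oxide, C9 is the alkene carbon with the ester group and the bromine, and C5 is the methylene end. The product joins C8 to C9 and O4 to C5, so the three-atom unit bridges the two alkene carbons. The ring drawn in the product has five members: C9, C8, N2, O4 and C5. C8 keeps its bromine and stands in a double bond to N2, where the reactant has a triple bond, and the formal charges on N2 and O4 are gone from the drawing. C5 is now a methylene group between O4 and C9. C9 bears four different groups, namely bromine, the ester group, C8 and C5, and the product is drawn with one configuration at that centre. Neither bromine leaves its carbon, and the ester group stays intact.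

At the saddle point of this step the reacting atoms form a ring of five atoms, and the ester carbonyl group is s-cis to the reacting C9-C5 double bond. The drawings give the two ends of the step and the atoms involved; what they leave open is the energy of that saddle point.

Energies are electronic, at B3LYP-D3(BJ)/def2-SVP; the barrier is counted from the complex of the two partners; each number in a solvent rests on single points at the gas-phase geometries and is set against the gas phase; 0.5 kcal/mol or less counts as about the same. The calculation finds a barrier of 11.9 kcal/mol in the gas phase. With the conductor-like model, acetonitrile raises the barrier by 1.1 kcal/mol; toluene raises it by 0.6 kcal/mol. With SMD, acetonitrile raises the barrier by 0.6 kcal/mol; toluene raises it by 0.5 kcal/mol: the second counts as about the same as in the gas phase. For each solvent the two continuum models, the conductor-like one and SMD, give barriers within 0.5 kcal/mol of each other. By charge is meant the IAO charge.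

The labelled atoms are the bromine-bearing carbon C8, the nitrogen N2 and the oxygen O4 of the nitrile oxide and the alkene carbons C9 and C5, and at them C8-C9 and O4-C5 form, C8-N2 drops to a double bond and C9-C5 drops to a single bond. Signs aside, the labelled atoms bear 0.28 e less charge at the transition state than at the reactant end of the path. In every 100 steps computed alike whose labelled atoms bear over 0.10 e less charge, signs aside, at the transition state, acetonitrile in the conductor-like model lowers the barrier in 31, raises it in 33 and leaves it about the same in 36: this step belongs to the 33 with the higher barrier; in SMD acetonitrile raises this step's barrier.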